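In `C=C(C)[N:2](N)[O:4][CH3:6]>>C=C(C)[N+:2](N)([O-:4])[CH3:6]`, the bond to be made is C6-N2 and the bond to be broken is C6-O4. The steps classed with this one are steps that start from one molecule, taken from two public data sets and computed anew; they share one pattern of bonds with it: a carbon-nitrogen bond forms and a carbon-oxygen bond breaks. The class takes in which changing bonds share an atom and leaves out all else in a structure; in size the members go up to 10 non-hydrogen atoms. The reactant `C=C(C)[N:2](N)[O:4][CH3:6]` is an open-chain molecule built around a three-coordinate nitrogen, N2, and no atom in it carries a formal charge. Three groups stand on N2. The first is an isopropenyl group, joined through its central alkene carbon, which also carries a methylene end and a methyl group. The second is an amino group with two hydrogens, joined through a nitrogen-nitrogen single bond. The third is a methoxy group, joined through its oxygen, O4. This oxygen has two single bonds, one to N2 and one to C6, and C6 is a methyl carbon with three hydrogens. C6 and N2 are linked through O4 alone, and the methyl group passes from that oxygen to the neighbouring nitrogen. What is new in the product `C=C(C)[N+:2]([CH3:6])(N)[O-:4]` is the C6-N2 bond: N2 now bears four substituents and a formal positive charge, while O4, bonded to N2 alone, bears a formal negative charge. Barriers from the minimum at the reactant end of the path, in electronic energy, in the gas phase, on geometries optimised at B3LYP-D3(BJ)/def2-SVP. The barrier of this step: 74.3 kcal/mol at B3LYP/def2-SVP; 73.2 kcal/mol at B3LYP-D3(BJ)/def2-SVP; the move, -1.1 kcal/mol. The class's own record, 120 steps computed alike: a median move of -0.8 kcal/mol, eight of ten from -1.8 kcal/mol to -0.2 kcal/mol: this step lies inside that span. The class's median move, -0.8 kcal/mol, is smaller than the allowance, so it is the allowance that counts; the barrier at B3LYP-D3(BJ)/def2-SVP of a next step computed alike is estimated by its barrier at B3LYP/def2-SVP with the class's median added, give or take 1.0 kcal/mol: the sum lay that near in eight of ten or more of the steps counted. Taken as it is, this step's barrier at B3LYP/def2-SVP misses the one at B3LYP-D3(BJ)/def2-SVP by 1.1 kcal/mol; the class's median added gives a sum of 73.5 kcal/mol, 0.3 kcal/mol away: within the allowance. This step is itself among the 120 steps counted.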